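The question is which bonds change in `CC(=O)[N-:8][N+:2](C)=[CH2:5].C[CH:1]=[CH2:4]>>CC(=O)[N:8]1[N:2](C)[CH2:5][C@@H:1](C)[CH2:4]1`, and how high the barrier of that step is. As drawn, from left to right, this step is a 1,3-dipolar cycloaddition of an azomethine imine to an alkene. Two bonds form: C5-C1, which ties the methylene carbon of the azomethine imine to the alkene carbon that bears the methyl group, and N8-C4, which ties the acylated nitrogen to the terminal alkene carbon. C5-N2 drops to a single bond, and C1-C4 drops to a single bond. In the azomethine imine, N8 has a negative formal charge and carries an acetyl group, while N2 has a positive formal charge and carries a methyl group. The alkene is propene, in which C1 also bears one hydrogen and C4 bears two. The product has no formal charge on any atom. Its five-membered ring runs through N8, N2, C5, C1 and C4, and C1 is drawn as a stereocentre. The structures are the gas-phase ones throughout, and a solvent model is laid on them in single-point calculations; the barriers told here are electronic energies, all at B3LYP-D3(BJ)/def2-SVP; as its zero a barrier has the separated molecules. The barrier of this step is 8.2 kcal/mol in the gas phase, 9.3 kcal/mol in a conductor-like polarizable continuum model of toluene, and the shift is +1.1 kcal/mol. With 222 steps of this class counted, eight of ten shifts lie from +0.8 kcal/mol to +2.6 kcal/mol, around a median of +1.6 kcal/mol; this step belongs to those counted and lies within that span. As for a further step of this class, add 1.6 kcal/mol to the value in the gas phase, and the result estimates that step's barrier in the conductor-like model of toluene, the margin being 1.0 kcal/mol, the farthest that the span runs from its median; such a margin leaves the continuum model's own error aside; at 1.0 kcal/mol the margin is over half of the median's 1.6 kcal/mol: the rule says which way the barrier shifts rather than how far. This step's barrier by the rule is 8.2 kcal/mol plus 1.6 kcal/mol, which is 9.8 kcal/mol; the calculation in the conductor-like model of toluene gives 9.3 kcal/mol, and that leaves 0.5 kcal/mol, inside the margin; with nothing added the gap would be 1.1 kcal/mol.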